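`C[C@H:8]1[N:5]=[N:6][CH2:1][CH:7]=[C:3]1C(F)(F)F>>C/[CH:8]=[C:3](/C(F)(F)F)[CH:7]=[CH2:1].[N:5]#[N:6]`

`C[Si](C)(C)C[C:3]1=[CH:7][CH2:1][N:6]=[N:5][C@H:8]1C>>C[Si](C)(C)C/[C:3](=[CH:8]/C)[CH:7]=[CH2:1].[N:5]#[N:6]`

As drawn, from left to right, either reaction is a retro-Diels-Alder loss of dinitrogen from a 3,6-dihydropyridazine to a diene.

One thing differs between the two structures: the group on C3. The trifluoromethyl member carries a trifluoromethyl group there, and the (trimethylsilyl)methyl member carries a (trimethylsilyl)methyl group, a silicon with three methyls on a methylene that is attached to the ring. Each starting material is a six-membered ring with two neighbouring nitrogens joined by a double bond. The ring runs from N5 to N6, then the methylene C1, then C7 with one hydrogen, then C3, then C8, which bears a methyl and one hydrogen and closes back onto N5. C3-C7 is the ring's carbon-carbon double bond. In both reactions two bonds break, C8-N5 and C1-N6, and the ring opens. N5-N6 rises to a triple bond, C3-C7 drops to a single bond, and C8-C3 and C7-C1 each rise to a double bond. The changed group stands on C3, right next to C8, where C8-N5 breaks; C3 itself keeps the same three neighbours. The products are dinitrogen and an open-chain diene running C1, C7, C3, C8, with the methyl still on C8.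

Both levels are asked on one set of geometries, optimised at B3LYP-D3(BJ)/def2-SVP; electronic energy and the gas phase hold for every barrier here; either member's barrier starts from the reactant at its lowest located minimum; no lower barrier is named where the two lie within 1.0 kcal/mol.

The trifluoromethyl member's barrier stands at 12.5 kcal/mol and the (trimethylsilyl)methyl member's at 13.0 kcal/mol at B3LYP-D3(BJ)/def2-SVP: the two lie 0.5 kcal/mol apart, too close to call.

The trifluoromethyl member comes to a barrier of 10.4 kcal/mol at B3LYP-D3(BJ)/def2-TZVP, the (trimethylsilyl)methyl member to one of 11.6 kcal/mol; the trifluoromethyl member's is the lower by 1.2 kcal/mol.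

The trifluoromethyl member's barrier moves by -2.1 kcal/mol from B3LYP-D3(BJ)/def2-SVP to B3LYP-D3(BJ)/def2-TZVP, the (trimethylsilyl)methyl member's by -1.4 kcal/mol; the gap, the (trimethylsilyl)methyl member's barrier less the trifluoromethyl member's, goes from +0.5 kcal/mol to +1.2 kcal/mol: a move of 0.7 kcal/mol.

Across 315 counted pairs of 253 reactions in this class, the sizes of the moves have these medians: 1.6 kcal/mol for a barrier, 0.3 kcal/mol for a gap; for eight of ten gaps the move is 0.7 kcal/mol or less; among the 144 pairs with a called gap at B3LYP-D3(BJ)/def2-SVP the order is the same at B3LYP-D3(BJ)/def2-TZVP for 123, the other way round for none and too close to call for 21; this pair is one of those counted.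

When a further pair of the class is taken up, the gap at B3LYP-D3(BJ)/def2-SVP stands for the gap at B3LYP-D3(BJ)/def2-TZVP, give or take 0.7 kcal/mol in eight cases of ten; a single barrier is another matter: its median move, 1.6 kcal/mol, is at least twice the gap's, 0.3 kcal/mol; none of these numbers says how accurate either level is.

For this pair the gap's move is 0.7 kcal/mol: within the 0.7 kcal/mol of eight in ten; the order of the two is too close to call at B3LYP-D3(BJ)/def2-SVP and called at B3LYP-D3(BJ)/def2-TZVP, with the trifluoromethyl member the lower.

How often such an estimate holds was counted on some computed cases of the class; for further cases it may hold less often.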